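Which groups sit on or next to the reacting atoms? The reaction as drawn is `C[C:1]#[N+:6][O-:5].C[C@@H](Br)[CH:7]=[O:4]>>C[C@@H](Br)[C@@H:7]1[O:5][N:6]=[C:1](C)[O:4]1`. As drawn, from left to right, this step is a 1,3-dipolar cycloaddition of a nitrile oxide to a carbonyl group.

What does the nitrile oxide carry? This molecule is acetonitrile oxide, `C[C:1]#[N+:6][O-:5]`. A methyl group sits on C1, and a triple bond joins C1 to N6. N6 bears a formal positive charge. O5, bonded to N6, bears a formal negative charge. The reacting chain of this molecule is thus C1, N6 and O5, three atoms in a row, with carbon at one end and oxygen at the other.

What does the carbonyl partner carry? This molecule is an aldehyde, `C[C@@H](Br)[CH:7]=[O:4]`. C7 holds one hydrogen and a double bond to O4. Next to C7 stands a stereocentre that bears a bromine atom, a methyl group and a hydrogen. The bromine therefore sits one carbon away from the reacting atoms, and the only group on C7 besides its hydrogen is this bromine-bearing carbon.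

Which bonds change? Two bonds form, C1-O4 and O5-C7. C1-N6, a triple bond in the nitrile oxide, is drawn as a double bond in the product, and O4-C7 drops to a single bond. The formal charges on N6 and O5 are gone. At the saddle point the reacting atoms form a ring of five atoms.

What is new in the product, `C[C:1]1=[N:6][O:5][C@@H:7]([C@@H](C)Br)[O:4]1`? The two new bonds close a neutral ring of five atoms that contains two oxygens and one nitrogen. C1 now bears the methyl group, and C7 is drawn as a new stereocentre. The bromine-bearing carbon stands outside the ring as a substituent on C7.

Electronic energies in the gas phase, barriers from the separated molecules; both levels on geometries from B3LYP-D3(BJ)/def2-SVP. At B3LYP/def2-SVP this step's barrier is 12.4 kcal/mol, at B3LYP-D3(BJ)/def2-SVP 6.9 kcal/mol: a move by -5.5 kcal/mol. Eight of ten of the 42 steps of its class computed alike show a move between -6.5 kcal/mol and -4.8 kcal/mol, with a median of -5.4 kcal/mol: this step lies inside that span. Add the class's median to a barrier at B3LYP/def2-SVP: in eight of ten or more of these steps the sum lay within 1.1 kcal/mol of the barrier at B3LYP-D3(BJ)/def2-SVP; on a next step of the class allow for as much. For this step too the sum came within the allowance: 7.0 kcal/mol, 0.1 kcal/mol from its barrier at B3LYP-D3(BJ)/def2-SVP; without the median added the miss is 5.5 kcal/mol; this step is itself among the 42 steps counted.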